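`O=C[c:9]1[cH:6][cH:8]o[cH:7]1.C1CC1[CH:5]=[O:1]`

Let us start with the bonds. Two new bonds have to be made: C7-C5 forms and C8-O1 forms. Look at the partners. The furan `O=C[c:9]1[cH:6][cH:8]o[cH:7]1` carries a formyl group on C9, and C7 and C8 are the two ring carbons next to the ring oxygen. The aldehyde `C1CC1[CH:5]=[O:1]` carries a cyclopropyl group on C5, and C5-O1 is its carbonyl bond. What happens to the bonds in between? C5-O1 drops to a single bond. C7-C9 drops to a single bond, and C6-C8 drops to a single bond. C9-C6 rises to a double bond. The product is the bicycle `O=CC1=C[C@@H]2O[C@H](C3CC3)[C@H]1O2`.

What does the saddle point look like? There the reacting atoms form a ring of six atoms, and the approach is endo. The saddle point and the minima on both sides were optimised at B3LYP-D3(BJ)/def2-SVP in the gas phase. Every other level you will hear about is a single point on those structures.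

Now you can ask the questions of the day. How high is the barrier at the level of the geometries? What do the other four levels give for the very same structures? And how does the reaction energy come out?

You need a convention at this point, and here it is: unless something else is named, an energy here is an electronic energy at B3LYP-D3(BJ)/def2-SVP in the gas phase, and a barrier is counted from the separated molecules. On the barriers, keeping the structures of the saddle point and of the minima on both sides as B3LYP-D3(BJ)/def2-SVP gave them, the barrier in electronic energy above the separated molecules in the gas phase is 27.1 kcal/mol at B3LYP-D3(BJ)/def2-SVP, 34.6 kcal/mol at B3LYP/def2-SVP, 25.9 kcal/mol at PBE0-D3(BJ)/def2-TZVP, 29.0 kcal/mol at ωB97M-V/def2-TZVP and 30.1 kcal/mol at ωB97X-D/6-311+G(d,p).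

What about the reaction energies? At the level of the geometries the calculation finds a reaction energy of 8.6 kcal/mol in electronic energy between the separate, relaxed molecules of the two sides at B3LYP-D3(BJ)/def2-SVP in the gas phase. With the dispersion term left out you get a reaction energy of 15.6 kcal/mol in electronic energy between the separate, relaxed molecules of the two sides at B3LYP/def2-SVP//B3LYP-D3(BJ)/def2-SVP in the gas phase. Next in line is a reaction energy of 3.1 kcal/mol in electronic energy between the separate, relaxed molecules of the two sides at PBE0-D3(BJ)/def2-TZVP//B3LYP-D3(BJ)/def2-SVP in the gas phase. Then you have a reaction energy of 4.2 kcal/mol in electronic energy between the separate, relaxed molecules of the two sides at ωB97M-V/def2-TZVP//B3LYP-D3(BJ)/def2-SVP in the gas phase. The list closes with a reaction energy of 6.3 kcal/mol in electronic energy between the separate, relaxed molecules of the two sides at ωB97X-D/6-311+G(d,p)//B3LYP-D3(BJ)/def2-SVP in the gas phase.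

Now the shifts of the barrier, in the same order of levels. What is the part of the dispersion term? Here, at B3LYP-D3(BJ)/def2-SVP, in electronic energy, the D3(BJ) dispersion term lowers the barrier, counted from the separated molecules, by 7.4 kcal/mol. Turn to the next level: set against B3LYP-D3(BJ)/def2-SVP, PBE0-D3(BJ)/def2-TZVP//B3LYP-D3(BJ)/def2-SVP lowers the barrier, counted from the separated molecules, by 1.2 kcal/mol, both in electronic energy in the gas phase. Go on one level: set against B3LYP-D3(BJ)/def2-SVP, ωB97M-V/def2-TZVP//B3LYP-D3(BJ)/def2-SVP raises the barrier, counted from the separated molecules, by 1.9 kcal/mol, both in electronic energy in the gas phase. And for the remaining one, set against B3LYP-D3(BJ)/def2-SVP, ωB97X-D/6-311+G(d,p)//B3LYP-D3(BJ)/def2-SVP raises the barrier, counted from the separated molecules, by 2.9 kcal/mol, both in electronic energy in the gas phase.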